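What could the forecaster see, and what not? It had the structures of both sides, the bonds that change, the level and the medium. It had no energy, no length and no bond order from the calculation. The step it looked at runs as follows: `O=[c:8]1[o:4][n:6][c:9](-[c:3]2ccccc2Cc2ccccc2)[o:2]1>>O=[C:8]=[O:4].c1ccc(Cc2cccc[c:3]2[N:6]=[C:9]=[O:2])cc1`

The step drawn here, read from left to right, is a loss of carbon dioxide from a dioxazolone to an isocyanate (the Lossen type).

What do the structures show? On the left stands a five-membered ring of C8, O4, N6, C9 and O2. C8 carries a doubly bonded exocyclic oxygen, and C9 carries an aryl ring through C3. The carbon next to C3 in that aryl ring bears a benzyl group. On the right stands carbon dioxide, made of C8, O4 and the exocyclic oxygen. Beside it stands an isocyanate in which N6 is joined to C3 and doubly bonded to C9, and C9 is doubly bonded to O2. Three drawn bonds break: N6-O4, C8-O2 and C3-C9. One forms: C3-N6. The aryl group thus moves from C9 to N6 as the ring falls apart.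

How high should the climb be? The forecaster reasoned that the nitrogen-oxygen bond would be the weak point of the small ring and its natural place of rupture. It expected the aryl group to migrate well, with the ipso carbon bridging C9 and N6 through its pi system. The ortho benzyl group should help slightly as a mild donor. The forecaster inferred a figure for the barrier from these points.

What should the saddle point look like? The forecaster reasoned that N6-O4 would have to stretch a good deal before N6 could pull the aryl group across. It expected the aryl shift to be coupled to that stretch and to lag behind it. C3-C9 should therefore be lengthened and still partly bonded. The forecaster expected bond breaking to stand ahead of bond making, and it concluded that the transition state would be central.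

The calculation locates the saddle point, with a single imaginary frequency of 459i cm-1. Take the nitrogen-oxygen bond of the ring. The optimised structures have N6-O4 measuring 1.40 Å at the reactant end of the path and N6-O4 measuring 1.96 Å at the transition state. The forecast of 2.00 Å for N6-O4 came out 0.04 Å too long, which counts as a hit.

What of the link between the aryl ring and C9? Here the structures have C3-C9 measuring 1.46 Å at the reactant end of the path and C3-C9 measuring 1.53 Å at the transition state. The forecast of 1.75 Å for C3-C9 came out 0.22 Å too long.

How do the other two bonds stand? The ring bond to O2 appears with C8-O2 measuring 1.38 Å at the reactant end of the path and C8-O2 measuring 2.04 Å at the transition state. On the nitrogen side, the new bond has C3-N6 measuring 2.13 Å and C3-N6 measuring 1.39 Å at the product end of the path.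

How far has each bond come? The bond orders are of Wiberg's kind, in the IAO basis and the charges are IAO charges, at B3LYP-D3(BJ)/def2-SVP. The saddle point carries an N6-O4 bond order of 0.33 at the transition state and a C8-O2 bond order of 0.25. Beside them stand a C3-C9 bond order of 0.83 and a C3-N6 bond order of 0.19. N6-O4 has made 67% of its change in bond order, and C8-O2 has made 75% of its change in bond order. For the aryl group, C3-C9 has made 22% of its change in bond order, and C3-N6 has made 17% of its change in bond order. On average the four forming and breaking bonds stand at 45% of their change in bond order. The blind forecast that the transition state would be central holds: this is a central transition state.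

How does the change run along the path? Along the path the bonds change in one stage, and along the path N6-O4 changes before C3-C9. Likewise, along the path C3-C9 lags behind C8-O2.

Now the motion over the saddle point. N6-O4 makes up 43% of the stretching of the four forming and breaking bonds in the imaginary mode, and C8-O2 makes up 35% of the stretching of the four forming and breaking bonds in the imaginary mode. For the two bonds at C3, C3-N6 makes up 22% of the stretching of the four forming and breaking bonds in the imaginary mode, and C3-C9 makes up 1% of the stretching of the four forming and breaking bonds in the imaginary mode.

Where does the charge go? Take the two ring oxygens. O2 goes from -0.30 e on O2 at the reactant end of the path to -0.45 e on O2 at the transition state. O4 goes from -0.21 e on O4 at the reactant end of the path to -0.32 e on O4 at the transition state.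

What remains is the energy of the step. Unless something else is named, an energy here is a free energy (harmonic, 1 M) at ωB97M-V/def2-TZVP on geometries from B3LYP-D3(BJ)/def2-SVP in the gas phase, and a barrier is counted from the reactant at its lowest located minimum. Between the two sides the calculation places a -51.2 kcal/mol reaction energy in free energy (harmonic, 1 M) between the separate, relaxed molecules of the two sides at ωB97M-V/def2-TZVP//B3LYP-D3(BJ)/def2-SVP in the gas phase.

What does a surrounding medium do to the climb? Going from the gas phase to the SMD (solvation model based on density) continuum model of acetonitrile at B3LYP-D3(BJ)/def2-SVP, in electronic energy, lowers the barrier, counted from the reactant at its lowest located minimum, by 1.3 kcal/mol. Going from the gas phase to the SMD (solvation model based on density) continuum model of toluene at B3LYP-D3(BJ)/def2-SVP, in electronic energy, moves the barrier, counted from the reactant at its lowest located minimum, by 0.5 kcal/mol, which counts as about the same.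

Now the height of the climb itself. Keeping the structures of the saddle point and of the minima on both sides as B3LYP-D3(BJ)/def2-SVP gave them, the barrier in free energy (harmonic, 1 M) above the reactant at its lowest located minimum in the gas phase is 34.9 kcal/mol at B3LYP-D3(BJ)/def2-SVP, 36.2 kcal/mol at B3LYP/6-31G(d), 41.2 kcal/mol at M06-2X/6-311+G(d,p), 38.0 kcal/mol at ωB97X-D/6-311+G(d,p) and 39.4 kcal/mol at ωB97M-V/def2-TZVP. The blind forecast of 31.0 kcal/mol for the barrier in free energy (harmonic, 1 M) above the reactant at its lowest located minimum at ωB97M-V/def2-TZVP//B3LYP-D3(BJ)/def2-SVP in the gas phase came out 8.4 kcal/mol too low.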